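`CC[C:7]#[N+:9][O-:8].CCO[C:2]#[CH:4]>>CCO[c:2]1[c:7](CC)[n:9][o:8][cH:4]1`

`CC[C:7]#[N+:9][O-:8].COC[C:2]#[CH:4]>>CC[c:7]1[n:9][o:8][cH:4][c:2]1COC`

The two reactions drawn here belong to one class: read from left to right, each is a 1,3-dipolar cycloaddition of a nitrile oxide to an alkyne.

The single change between the two structures is the group on C2 of the alkyne: the ethoxy member carries an ethoxy group there, attached through its oxygen atom, and the methoxymethyl member carries a methoxymethyl group, attached through its methylene carbon. That group sits directly on an atom that gains a bond. The other alkyne carbon, C4, bears a hydrogen atom in both members. The partner is the same molecule in both reactions: a nitrile oxide with an ethyl group on C7, a triple bond C7-N9, a formal positive charge on N9 and a formal negative charge on O8, which is bonded to N9. Two bonds form in each reaction: C7-C2 joins the carbon end of the nitrile oxide to the substituted alkyne carbon, and O8-C4 joins its oxygen end to the alkyne carbon that bears hydrogen. No bond breaks as drawn. C7-N9 drops from a triple to a double bond, and C2-C4 does the same. The products are isoxazoles, rings of five atoms in the sequence C2, C7, N9, O8, C4, with the ethyl group on C7 and the varied group on the neighbouring C2.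

Two barriers that lie 1.0 kcal/mol or less apart count as too close to call; no structure is optimised anew for either level: the geometries are those of B3LYP-D3(BJ)/def2-SVP; all barriers here are electronic energies in the gas phase; the two barriers have the same kind of zero: the separated molecules.

For the ethoxy member the barrier at B3LYP-D3(BJ)/def2-SVP is 10.4 kcal/mol, for the methoxymethyl member it is 8.4 kcal/mol: the two lie 2.0 kcal/mol apart, and the methoxymethyl member has the lower barrier.

At ωB97M-V/def2-TZVP one finds a barrier of 15.0 kcal/mol for the ethoxy member and of 13.7 kcal/mol for the methoxymethyl member: the two lie 1.3 kcal/mol apart, and the methoxymethyl member has the lower barrier.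

Between B3LYP-D3(BJ)/def2-SVP and ωB97M-V/def2-TZVP the two barriers move by +4.6 kcal/mol (the ethoxy member) and +5.3 kcal/mol (the methoxymethyl member); the gap, the methoxymethyl member's barrier less the ethoxy member's, goes from -2.0 kcal/mol to -1.3 kcal/mol: a move of 0.7 kcal/mol.

Across 342 counted pairs of 234 reactions in this class, the sizes of the moves have these medians: 4.2 kcal/mol for a barrier, 0.3 kcal/mol for a gap; for eight of ten gaps the move is 0.9 kcal/mol or less; of the 180 pairs with a called gap at B3LYP-D3(BJ)/def2-SVP the order is the same at ωB97M-V/def2-TZVP for 155, the other way round for none and too close to call for 25; this pair is one of those counted.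

As for a further pair of this class, the gap at ωB97M-V/def2-TZVP is estimated as the gap at B3LYP-D3(BJ)/def2-SVP, plus or minus 0.9 kcal/mol in eight cases of ten; the barriers themselves move at least twice as far: 4.2 kcal/mol in the median against 0.3 kcal/mol; the 0.9 kcal/mol comes from the spread of the gaps' moves and says nothing of the error of either level.

With 0.7 kcal/mol, the move of this pair's gap lies within the allowance of 0.9 kcal/mol; the methoxymethyl member has the lower barrier at B3LYP-D3(BJ)/def2-SVP and at ωB97M-V/def2-TZVP alike: the order holds.

How often such an estimate holds was counted on some computed cases of the class; for further cases it may hold less often.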